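`C[N:9]([N:7]=[O:2])[CH:5](O)[CH2:3]C`

O2-H3 has to form. H3-C3 has to break, and N9-C5 has to break too. That makes one new bond and two lost ones. Then come the bonds that change order: C5-C3 rises to a double bond, N7-N9 rises to a double bond, and O2-N7 drops to a single bond.

I write the whole step down: `C[N:9]([N:7]=[O:2])[CH:5](O)[CH2:3]C>>C/[N:9]=[N:7]/[OH:2].C/[CH:3]=[CH:5]\O`. In `C[CH2:3][CH:5](O)[N:9](C)[N:7]=[O:2]`, C5 carries a hydroxyl group and is joined to N9. C3 carries a methyl group and H3. N9 carries a methyl group and N7, and N7 carries O2. The molecule splits in two. One fragment keeps N9, N7, O2 and H3, giving `C/N=N/O`. The other keeps C3 and C5, giving `C/C=C\O`.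

At the saddle point, the reacting atoms O2, N7, N9, C5, C3 and H3 form a ring of six atoms. That saddle point and the minima on both sides were optimised at B3LYP-D3(BJ)/def2-SVP in the gas phase. Every other level here is a single point on those structures.

Three questions are open. How high is the barrier? What is the reaction energy? How far do these numbers differ from level to level?

I fix the convention now: energies are given in electronic energy at B3LYP-D3(BJ)/def2-SVP in the gas phase, unless something else is named, and a barrier is counted from the minimum at the reactant end of the path. I start at the level of the optimisation, where the calculation gives a 49.1 kcal/mol barrier in electronic energy above the minimum at the reactant end of the path at B3LYP-D3(BJ)/def2-SVP in the gas phase. The step ends with a reaction energy in electronic energy between the minima at the two ends of the path at B3LYP-D3(BJ)/def2-SVP in the gas phase that comes to 16.3 kcal/mol.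

Next I take B3LYP/def2-SVP. Here the computed climb is a 48.8 kcal/mol barrier in electronic energy above the minimum at the reactant end of the path at B3LYP/def2-SVP//B3LYP-D3(BJ)/def2-SVP in the gas phase. For the two ends, I write down a reaction energy in electronic energy between the minima at the two ends of the path at B3LYP/def2-SVP//B3LYP-D3(BJ)/def2-SVP in the gas phase that comes to 13.2 kcal/mol. Now the shift: set against B3LYP-D3(BJ)/def2-SVP, B3LYP/def2-SVP//B3LYP-D3(BJ)/def2-SVP moves the barrier, counted from the minimum at the reactant end of the path, by 0.2 kcal/mol, which counts as about the same, both in electronic energy in the gas phase.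

One level remains on my list. It gives a 53.5 kcal/mol barrier in electronic energy above the minimum at the reactant end of the path at M06-2X/def2-TZVP//B3LYP-D3(BJ)/def2-SVP in the gas phase. Beside that barrier I put a reaction energy in electronic energy between the minima at the two ends of the path at M06-2X/def2-TZVP//B3LYP-D3(BJ)/def2-SVP in the gas phase that comes to 15.1 kcal/mol. One shift remains: set against B3LYP-D3(BJ)/def2-SVP, M06-2X/def2-TZVP//B3LYP-D3(BJ)/def2-SVP raises the barrier, counted from the minimum at the reactant end of the path, by 4.5 kcal/mol, both in electronic energy in the gas phase.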